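At the reactant end of the path the molecule is a single open chain, `FC(F)(F)/[C:4](=[CH:3]\COC[CH:6]=[CH2:5])[CH:2]=[CH2:1]`, and no ring is present. C1 and C2 make up a terminal vinyl group on C4. C4 carries the trifluoromethyl group and is double-bonded to C3, which gives two conjugated double bonds. C3 bears a methylene group, joined through the oxygen to a second methylene group on C6, and C6 is double-bonded to the terminal carbon C5. The whole change as drawn is `FC(F)(F)/[C:4](=[CH:3]\COC[CH:6]=[CH2:5])[CH:2]=[CH2:1]>>FC(F)(F)[C:4]1=[CH:2][CH2:1][CH2:5][C@H:6]2COC[C@@H:3]21`. As drawn, from left to right, this step is an intramolecular Diels-Alder reaction.

Two bonds form, C3-C6 and C1-C5, and each joins an end of the conjugated pair to an end of C6-C5. C2-C1, C3-C4 and C6-C5 each drop to a single bond, and C4-C2 rises to a double bond. The drawn product has a six-membered ring with one double bond, fused to a five-membered ring that holds the oxygen. The oxygen and its two methylene neighbours take part in no drawn bond change, and all three stand in that five-membered ring. C4 keeps the trifluoromethyl group.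

How the energy runs along the path while these two bonds form is the open matter here. Throughout this discussion, unless the sentence names something else, read every energy as electronic energy at B3LYP-D3(BJ)/def2-SVP in the gas phase and every barrier as measured from the minimum at the reactant end of the path, and by bond order is meant the Wiberg bond order in the IAO basis. Two quantities carry the account from here on: the distance across each forming bond and its bond order.

Near the start of the stretch in which the bonds change, how far apart are C3 and C6, and C1 and C5? The point at 3% of the stretch of the path in which the bonds change has an electronic energy at B3LYP-D3(BJ)/def2-SVP in the gas phase of 8.8 kcal/mol above the minimum at the reactant end of the path, with 2.61 Å for C3-C6 (bond order 0.06), 2.91 Å for C1-C5 (0.05).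

Where does the transition state lie? The transition state comes at 48% of the stretch of the path in which the bonds change. How high is the barrier? The calculation gives a barrier that comes to 16.5 kcal/mol in electronic energy above the minimum at the reactant end of the path at B3LYP-D3(BJ)/def2-SVP in the gas phase. Beside it stands a barrier that comes to 21.3 kcal/mol in electronic energy above the minimum at the reactant end of the path at ωB97M-V/def2-TZVP//B3LYP-D3(BJ)/def2-SVP in the gas phase. How far have the forming bonds come at the transition state? Early or late is judged here by the bond orders: on average the two forming bonds have come 34% of their way at the transition state (early under 40%, late over 60%), which makes it early; the place on the way, in per cent of the stretch, is a second measure. The ring fusion at the saddle point is trans. The path has a single stage.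

The next atoms to look at are again C3 and C6, and C1 and C5, now close to the end of the stretch. The point at 98% of the stretch of the path in which the bonds change has an electronic energy at B3LYP-D3(BJ)/def2-SVP in the gas phase of 25.7 kcal/mol below the minimum at the reactant end of the path, with 1.62 Å for C3-C6 (bond order 0.92), 1.72 Å for C1-C5 (0.94). From the point at 98% of that stretch the energy has 15.5 kcal/mol yet to fall to the minimum at the product end of the path. Over the whole step, the calculation arrives at a -41.2 kcal/mol reaction energy in electronic energy between the minima at the two ends of the path at B3LYP-D3(BJ)/def2-SVP in the gas phase.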